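In `O1[C@@H]([C@H]([C@H](O)[C@@H](O)[C@@H]1c1c(OC[CH:5]=[CH2:6])[c:4]c(c(c1)Cc1ccc(cc1)OC)Cl)O)CO>>O(C)c1ccc(cc1)Cc1cc([C@H]2[C@H](O)[C@@H](O)[C@H](O)[C@@H](CO)O2)c2[c:4](c1Cl)[C@@H:5](CO2)[CH2:6]`, C4 is the ring carbon that carries the radical. One of its ring neighbours bears the chlorine and the other bears the allyl ether oxygen. The ring carbon beyond that oxygen-bearing carbon holds the six-membered oxygen ring with its hydroxyl groups. C5 is the inner carbon of the double bond, joined to the methylene next to the ether oxygen, and C6 is the terminal methylene carbon.

What happens here is an attack of an aryl radical on an allyl group that makes a five-membered ring.

Which bonds change? C5-C4 forms, and C6-C5 turns into a single bond. In the product the radical centre stands on C6. The new ring in the product has five members, one of them oxygen.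

How close do the two carbons come at the saddle point, and what does the double bond look like there? The calculation gives C5-C4 measuring 2.35 Å in the transition structure, against C5-C4 measuring 1.52 Å at the path's product end. The other bond appears with C6-C5 at 1.32 Å in the path's first minimum, C6-C5 measuring 1.34 Å at the saddle and C6-C5 measuring 1.49 Å at the end of the path.

How high is the barrier, and where does the step finish? Here, barriers count from the starting minimum, in gas-phase electronic energy. The origin of both energies and geometries is OrbMol v2 (a neural network potential). The ring closure faces a 2.9 kcal/mol barrier. The balance of the step is a -36.2 kcal/mol reaction energy, from the first minimum to the last. The path was traced from one initial conformer. The potential stands in for ωB97M-V/def2-TZVPD.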